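`Fc1cc(F)cc(C[N+:9]([B-:4](F)(F)[CH2:5][CH:2]=[CH2:6])=[CH2:7])c1`

Six atoms make up the ring that matters in this step: B4, C5, C2, C6, C7 and N9. The reaction as drawn is `Fc1cc(F)cc(C[N+:9]([B-:4](F)(F)[CH2:5][CH:2]=[CH2:6])=[CH2:7])c1>>Fc1cc(F)cc(C[N:9]([B:4](F)F)[CH2:7][CH2:6][CH:2]=[CH2:5])c1`. As drawn, from left to right, this step is a transfer of the allyl group from boron to the imine carbon within the adduct of an allylborane with an imine, over a ring of six, giving an aminoborane.

Read the ring round from boron. B4 holds C5, C5 holds C2, and C2 is double-bonded to C6, the open end of the allyl chain. C7 is the methylene carbon, double-bonded to N9, and N9 is bonded back to B4. The one gap in the ring lies between C6 and C7. On the left, B4 carries two fluorines and the formal minus charge, while N9 carries the formal plus charge and a benzyl group with two fluorines on its ring. On the right, both formal charges are gone. The two fluorines stay on B4, and the benzyl group stays on N9.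

Comparing the two sides, C6-C7 forms and C5-B4 breaks. C2-C5 rises to a double bond, C6-C2 drops to a single bond, and N9-C7 drops to a single bond. So the allyl chain leaves boron and is joined to C7 through C6, and C5 becomes the terminal methylene.

For the numbers that come next, the level is B3LYP-D3(BJ)/def2-SVP in the gas phase, the energies are given in electronic energy and a barrier is counted from the minimum at the reactant end of the path, unless something else is named. The bond orders are of Wiberg's kind, in the IAO basis.

The two bonds to watch are C6-C7 and C5-B4. 2% of the way along the stretch of the path in which the bonds change, the electronic energy at B3LYP-D3(BJ)/def2-SVP in the gas phase lies 3.1 kcal/mol above the minimum at the reactant end of the path; C6-C7 measures 2.82 Å (bond order 0.06), C5-B4 measures 1.67 Å (0.82).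

Where does the transition state lie? 45% of the stretch of the path in which the bonds change lies before the transition state. In the calculation, the six ring atoms at that saddle point lie in a boat.

How high is the climb to it? The calculation gives a barrier of 9.5 kcal/mol in electronic energy above the minimum at the reactant end of the path at B3LYP-D3(BJ)/def2-SVP in the gas phase. Beside it stands a barrier of 13.6 kcal/mol in electronic energy above the minimum at the reactant end of the path at ωB97M-V/def2-TZVP//B3LYP-D3(BJ)/def2-SVP in the gas phase.

How far have the two bonds moved by then? The two forming and breaking bonds have made 39% of their change in bond order at the transition state, on average: by that measure (under 40% early, over 60% late) it is early; where it lies on the way, in per cent of the stretch, is another measure.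

Do C6-C7 and C5-B4 change together, or one after the other? Along the path C6-C7 and C5-B4 change together. Along the path the bonds change in one stage.

At what point of the stretch has each of them made half of its change? C6-C7 has made half of its change by 50% of the stretch of the path in which the bonds change, and C5-B4 has made half of its change by 54% of that stretch.

Now look again at C6-C7 and C5-B4, past the saddle point. 97% of the way along the stretch of the path in which the bonds change, the electronic energy at B3LYP-D3(BJ)/def2-SVP in the gas phase lies 17.1 kcal/mol below the minimum at the reactant end of the path; C6-C7 measures 1.59 Å (bond order 0.95), C5-B4 measures 2.55 Å (0.06). The path goes on beyond the point at 97% of that stretch: the energy there is still 9.8 kcal/mol above the minimum at the product end of the path. The step as a whole comes out with a reaction energy of -26.9 kcal/mol in electronic energy between the minima at the two ends of the path at B3LYP-D3(BJ)/def2-SVP in the gas phase.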